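Read as drawn, `CC(C)[C:7]#[N+:5][O-:9].CC(=O)[C:2]#[CH:1]>>CC(=O)[c:2]1[o:9][n:5][c:7](C(C)C)[cH:1]1` places an isopropyl group on C7 of the nitrile oxide and an acetyl group on C2 of the alkyne, while C1 carries a hydrogen. N5 stands between C7 and O9, with a formal positive charge on N5 and a formal negative charge on O9. On the right-hand side, C7 is bonded to C1 and O9 to C2, so a five-membered ring closes through C1, C2, O9, N5 and C7, with the acetyl group still on C2 and the isopropyl group still on C7. Two bonds form, C7-C1 and O9-C2. As drawn, from left to right, this step is a 1,3-dipolar cycloaddition of a nitrile oxide to an alkyne.

At the saddle point of this step the reacting atoms C1, C2, O9, N5 and C7 form a ring. That saddle point and the minima on both sides were optimised at B3LYP-D3(BJ)/def2-SVP in gas phase, and every other level in this discussion is a single point on those geometries. How high is the barrier to closing this ring, and how far does the number differ from one level to another on the same structures? What reaction energy belongs to each level? For the energies that now enter, the level is B3LYP-D3(BJ)/def2-SVP in the gas phase, the energies are given in electronic energy and a barrier is counted from the separated molecules, unless something else is named.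

Four other levels remain to be set beside the geometry's own. The shifts come now, and the barriers themselves behind them. For the first of these levels, going from B3LYP-D3(BJ)/def2-SVP to B3LYP/6-31G(d)//B3LYP-D3(BJ)/def2-SVP, in electronic energy in the gas phase, raises the barrier, counted from the separated molecules, by 4.5 kcal/mol. For the second, going from B3LYP-D3(BJ)/def2-SVP to B3LYP/def2-SVP//B3LYP-D3(BJ)/def2-SVP, in electronic energy in the gas phase, raises the barrier, counted from the separated molecules, by 5.9 kcal/mol. Next, with the basis set alone changed, going from B3LYP-D3(BJ)/def2-SVP to B3LYP-D3(BJ)/def2-TZVP//B3LYP-D3(BJ)/def2-SVP, in electronic energy in the gas phase, raises the barrier, counted from the separated molecules, by 2.8 kcal/mol. Finally, with the basis set kept and another functional in place, going from B3LYP-D3(BJ)/def2-SVP to PBE0-D3(BJ)/def2-SVP//B3LYP-D3(BJ)/def2-SVP, in electronic energy in the gas phase, moves the barrier, counted from the separated molecules, by 0.1 kcal/mol: the two values count as about the same.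

Now the barriers themselves, in that same order. With the saddle point and the minima on both sides kept as optimised at B3LYP-D3(BJ)/def2-SVP, the barrier in electronic energy above the separated molecules in the gas phase comes to 5.9 kcal/mol at B3LYP-D3(BJ)/def2-SVP, 10.4 kcal/mol at B3LYP/6-31G(d), 11.8 kcal/mol at B3LYP/def2-SVP, 8.7 kcal/mol at B3LYP-D3(BJ)/def2-TZVP and 6.0 kcal/mol at PBE0-D3(BJ)/def2-SVP.

The two sides of the step, the separated reactants and the product with its five-membered ring, have an energy difference of their own at each level. The series opens with a -85.7 kcal/mol reaction energy at B3LYP-D3(BJ)/def2-SVP in the gas phase, in electronic energy, between the separate, relaxed molecules of the two sides. Next stands a -83.1 kcal/mol reaction energy at B3LYP/6-31G(d)//B3LYP-D3(BJ)/def2-SVP in the gas phase, in electronic energy, between the separate, relaxed molecules of the two sides. The calculation then places a -79.8 kcal/mol reaction energy at B3LYP/def2-SVP//B3LYP-D3(BJ)/def2-SVP in the gas phase, in electronic energy, between the separate, relaxed molecules of the two sides. The fourth entry is a -79.2 kcal/mol reaction energy at B3LYP-D3(BJ)/def2-TZVP//B3LYP-D3(BJ)/def2-SVP in the gas phase, in electronic energy, between the separate, relaxed molecules of the two sides. The series closes with a -93.5 kcal/mol reaction energy at PBE0-D3(BJ)/def2-SVP//B3LYP-D3(BJ)/def2-SVP in the gas phase, in electronic energy, between the separate, relaxed molecules of the two sides.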